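`C[c:4]1[n:2][n:8](-c2ccc(Cl)cc2)[c:7](=O)[o:5]1`

Student: Which bonds change when this ring comes apart, and what barrier does the step have?

Tutor: Start with the drawing: a methyl group sits on C4, a para-chlorophenyl group sits on N8, and C7 carries a carbonyl oxygen, in `C[c:4]1[n:2][n:8](-c2ccc(Cl)cc2)[c:7](=O)[o:5]1>>C[C:4]#[N+:2][N-:8]c1ccc(Cl)cc1.O=[C:7]=[O:5]`. The step drawn here, read from left to right, is a loss of carbon dioxide from a 1,3,4-oxadiazol-2(3H)-one to a nitrile imine.

The reactant is a five-membered ring, running C4, N2, N8, C7, O5 and back to C4. O5 is the ring oxygen, bonded to both C4 and C7. Two bonds break: C4-O5 and N8-C7. The piece that holds C7 and O5 leaves as carbon dioxide, where C7 has two double bonds, one to its carbonyl oxygen and one to O5. C7-O5 rises to a double bond. The other product is an open chain. Its methyl group is on C4, C4-N2 is drawn as a triple bond, and the next atom along from N2 is N8, which bears the aryl group. N2 carries a formal positive charge, and N8 carries a formal negative charge.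

Every barrier is taken from the reactant at its lowest located minimum; the level is B3LYP-D3(BJ)/def2-SVP throughout, and the kind of energy is electronic; every structure stays as optimised in the gas phase; a solvent model changes the energy alone. This step has a barrier of 54.1 kcal/mol in the gas phase and one of 49.8 kcal/mol in a conductor-like polarizable continuum model of acetonitrile: the change of medium shifts the barrier by -4.3 kcal/mol. With 111 steps of this class counted, the median shift of the barrier is -4.0 kcal/mol; eight of ten lie between -5.4 kcal/mol and -2.7 kcal/mol; this step is one of the counted; it lies within that span. As for a further step of this class, the barrier in the gas phase less 4.0 kcal/mol serves as the estimate of the one in the conductor-like model of acetonitrile, plus or minus 1.4 kcal/mol, the span's greatest distance from the median; the margin tells how well the one medium's barrier can stand in for the other's, nothing on the continuum model's accuracy. Worked through for this step, 54.1 kcal/mol less 4.0 kcal/mol equals 50.1 kcal/mol; the barrier computed in the conductor-like model of acetonitrile is 49.8 kcal/mol, and that leaves 0.3 kcal/mol, inside the margin; without the 4.0 kcal/mol of the rule the gap is 4.3 kcal/mol.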